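The question is how high the barrier of the step `[cH:1]1[cH:10][cH:8][n:7][n:4][cH:2]1.CCC[CH:11]=[CH2:9]>>CCC[C@@H:11]1[C@@H:2]2[CH:1]=[CH:10][C@@H:8]([N:7]=[N:4]2)[CH2:9]1` comes out and what its transition state looks like. The forecaster could see the structures, the changing bonds, the level and the medium, but it could see no number of the calculation. As drawn, from left to right, this step is a Diels-Alder reaction of an azine with an alkene. Partner A is `[cH:1]1[cH:10][cH:8][n:7][n:4][cH:2]1`, which bears C1, C2, N4, N7, C8 and C10, and partner B is `[CH2:9]=[CH:11]CCC`, which bears C9 and C11. C8-C9 and C2-C11 are the two bonds that form, so the ring carbons C2 and C8, which flank N4 and N7, join the two carbons of the alkene. C9 is the unsubstituted end of that alkene, and C11 carries the propyl group. C9-C11 drops to a single bond, and N7-N4 and C1-C10 each rise to a double bond in the product.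

The forecaster reasoned that partner A would have to give up much of the stabilization of its aromatic ring. It reasoned that an alkene with only an alkyl group would leave a wide gap between the frontier orbitals. Both factors were expected to raise the barrier, and the forecaster concluded that it would lie above what a strongly activated partner would give. The forecaster reasoned that C9 would carry the larger coefficient in the occupied orbital of the alkene and would be easier to approach than C11. It expected C8-C9 to be the shorter of the two forming bonds at the transition state, with C2-C11 the longer. The forecaster judged that the partial loss of ring stabilization and the energy release still to come would place the transition state in the central region.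

Now to the calculation. Unless something else is named, barriers are counted from the separated molecules and given in electronic energy, in the gas phase, at B3LYP-D3(BJ)/def2-TZVP//B3LYP-D3(BJ)/def2-SVP. Distortion and interaction come before the final barrier. The 27.5 kcal/mol of electronic energy to distort partner A, the 13.0 kcal/mol of electronic energy to distort partner B and the electronic interaction energy of -17.8 kcal/mol between them add up to the barrier of 22.7 kcal/mol in electronic energy above the separated molecules at B3LYP-D3(BJ)/def2-SVP in the gas phase. The electronic distortion energy of partner B at B3LYP-D3(BJ)/def2-SVP in the gas phase, 13.0 kcal/mol, is smaller than that of partner A, 27.5 kcal/mol. For the step as a whole the calculation arrives at a 26.3 kcal/mol barrier in electronic energy above the separated molecules at B3LYP-D3(BJ)/def2-TZVP//B3LYP-D3(BJ)/def2-SVP in the gas phase. The blind forecast of 33.0 kcal/mol for the barrier in electronic energy above the separated molecules at B3LYP-D3(BJ)/def2-TZVP//B3LYP-D3(BJ)/def2-SVP in the gas phase came out 6.7 kcal/mol too high. Between the two ends of the step stands a -3.9 kcal/mol reaction energy in electronic energy between the separate, relaxed molecules of the two sides at B3LYP-D3(BJ)/def2-TZVP//B3LYP-D3(BJ)/def2-SVP in the gas phase.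

Next come the two forming bonds of the optimised transition state. The optimised structure has C8-C9 at 2.08 Å at the transition state. The forecast of 2.14 Å for C8-C9 came out 0.06 Å too long, which counts as a hit. At the other end of the alkene, the calculation has C2-C11 at 2.15 Å. The forecast of 2.38 Å for C2-C11 came out 0.23 Å too long. C2-C11 at the transition state, 2.15 Å, is longer than C8-C9, 2.08 Å. For comparison, the new bonds stand at C8-C9 at 1.56 Å at the product end of the path and C2-C11 at 1.57 Å.

By bond order is meant the Wiberg bond order in the IAO basis, by charge the IAO charge, at B3LYP-D3(BJ)/def2-SVP. Inside partner A, the calculation shows N7-N4 with a bond order of 1.66 at the transition state and C1-C10 with a bond order of 1.62. In partner B stands C9-C11 with a bond order of 1.43. Charge moves between the partners as well: partner A has taken up 0.09 e of charge at the transition state, and partner B has given up 0.09 e of charge at the transition state. How far have the new bonds come? The bond order of C8-C9 at the transition state, 0.45, and that of C2-C11, 0.41, are about the same. C8-C9 has made 47% of its change in bond order at the transition state, and C2-C11 has made 43% of its change in bond order. The two forming bonds have made 45% of their change in bond order on average. Along the path the bonds change in one stage, and at the transition state, C8-C9 and C2-C11 are about equally far along. As to the place of this saddle point on the path, the blind forecast that the transition state would be central holds: this is a central transition state. This step's reaction energy is better taken from ωB97M-V/def2-TZVP, which on the same geometries gives -13.4 kcal/mol.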